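Four paths start from the same two molecules: the dipole `C/[CH:8]=[N+:3](/C)[O-:6]` and the imine `C/[CH:2]=[N:7]/C`. In the dipole, N3 bears a positive formal charge, a methyl group and a double bond to C8, while O6 bears the negative formal charge; C8 bears a methyl group as well. In the imine, C2 and N7 are doubly bonded and each bears a methyl group. Every path joins C8 and O6, the two ends of the dipole, to C2 and N7, and every product is a five-membered ring that holds N3. Two bonds form on each path; what differs is which atom goes to which, and the name of the transition state.

The reaction as drawn for path 4 is `C/[CH:8]=[N+:3](/C)[O-:6].C/[CH:2]=[N:7]/C>>C[C@@H:8]1[N:3](C)[O:6][C@H:2](C)[N:7]1C`. Here C8-N7 forms and O6-C2 forms, C8-N3 drops to a single bond, and N7-C2 drops to a single bond. Path 1 makes the other pairing: C8-C2 forms and O6-N7 forms. For path 1 and for path 2 alike: this way round is one of two ways in which these two partners could add; calculation alone does not settle which way such partners take in an experiment. Path 3 has the new bonds of path 4, and path 2 has the new bonds of path 1. Within each pairing the name differs: path 4 is exo and path 3 endo, path 1 endo and path 2 exo. Exo means that the methyl group on C2 points away from N3, the dipole's middle atom, at the transition state; endo means that it points to the side of N3. The products are `C[C@@H]1N(C)O[C@H](C)N1C` for path 4, `C[C@@H]1[C@@H](C)N(C)ON1C` for path 1, `C[C@@H]1ON(C)[C@@H](C)N1C` for path 3 and `C[C@@H]1[C@H](C)N(C)ON1C` for path 2.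

Three questions stand open. How far have the new bonds come at each transition state? How high is each barrier from the shared start? And how do the two pairings and the two names compare?

The progress of the new bonds is stated in bond orders: the bond orders are of Wiberg's kind, in the IAO basis, at B3LYP-D3(BJ)/def2-SVP. Path 4 shows C8-N7 at 1.97 Å and O6-C2 at 2.08 Å at the transition state of path 4, and the two forming bonds have made 41% of their change in bond order on average. On the other pairing, path 1 has C8-C2 at 1.91 Å and O6-N7 at 2.15 Å at the transition state of path 1, and the two forming bonds have made 48% of their change in bond order on average. Path 3, with the bonds of path 4 again, shows C8-N7 at 2.13 Å and O6-C2 at 1.93 Å at the transition state of path 3, and the two forming bonds have made 44% of their change in bond order on average. Path 2, with the bonds of path 1, has C8-C2 at 1.89 Å and O6-N7 at 2.22 Å at the transition state of path 2, and the two forming bonds have made 48% of their change in bond order on average.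

The height of these four saddle points is the next question. Barriers are counted from the separated molecules; unless something else is named they are given in electronic energy, in the gas phase, at ωB97M-V/def2-TZVP//B3LYP-D3(BJ)/def2-SVP. In the calculation, in rising order of the barrier in electronic energy above the separated molecules at ωB97M-V/def2-TZVP//B3LYP-D3(BJ)/def2-SVP in the gas phase: path 4, 14.0 kcal/mol; path 3, 21.5 kcal/mol; path 1, 28.2 kcal/mol; path 2, 32.4 kcal/mol. Between them the paths cover a range of 18.4 kcal/mol between the lowest and the highest value of the barrier in electronic energy above the separated molecules at ωB97M-V/def2-TZVP//B3LYP-D3(BJ)/def2-SVP in the gas phase in the series. Path 4 is favoured over path 3, of the paths computed. For this pair, the barrier in electronic energy above the separated molecules at ωB97M-V/def2-TZVP//B3LYP-D3(BJ)/def2-SVP in the gas phase of path 3 lies 7.5 kcal/mol above that of path 4. Set against the same path, the barrier in electronic energy above the separated molecules at ωB97M-V/def2-TZVP//B3LYP-D3(BJ)/def2-SVP in the gas phase of path 1 lies 14.2 kcal/mol above that of path 4, and the barrier in electronic energy above the separated molecules at ωB97M-V/def2-TZVP//B3LYP-D3(BJ)/def2-SVP in the gas phase of path 2 lies 18.4 kcal/mol above that of path 4.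

What separates the four transition states in character? On their place along the path, the transition state is central in all four paths. On how evenly the two new bonds have come, in rising order of the synchronicity at the transition state: path 2, 0.76, and path 1, 0.80, about the same; path 3, 0.89, and path 4, 0.91, about the same. Which of the new bonds has come further on path 1 and on path 2? C8-C2 is further along than O6-N7 at the transition state of path 1, and at the transition state of path 2, O6-N7 is less advanced than C8-C2.

Now the two sides of each reaction. Across the four paths, in rising order of the reaction energy in electronic energy between the separate, relaxed molecules of the two sides at ωB97M-V/def2-TZVP//B3LYP-D3(BJ)/def2-SVP in the gas phase: path 4, -24.1 kcal/mol; path 3, -23.0 kcal/mol; path 1, 1.9 kcal/mol; path 2, 5.0 kcal/mol. Does the reaction energy go along with the barrier here? Among the four paths, the reaction energy between the separate, relaxed molecules of the two sides rises with the barrier in electronic energy above the separated molecules at ωB97M-V/def2-TZVP//B3LYP-D3(BJ)/def2-SVP in the gas phase.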